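I begin with what the forecaster could see. It could see the structures, the bonds that change, the level and the medium. It could not see a single number of the calculation. I will stand in the same place and read the drawing.

The step as drawn is `C/[N+:4]([CH2-:6])=[CH:7]/[C:8](C)=O.C=CC[CH:2]=[CH2:5]>>C=CC[C@H:2]1[CH2:6][N:4](C)[C@@H:7]([C:8](C)=O)[CH2:5]1`. The step drawn here, read from left to right, is a 1,3-dipolar cycloaddition of an azomethine ylide to an alkene. Partner A is `[CH2-:6]/[N+:4](C)=[CH:7]\[C:8](C)=O`, which bears N4, C6, C7 and C8, and partner B is `C=CC[CH:2]=[CH2:5]`, which bears C2 and C5.

I go through the labels one by one. N4 carries a methyl group and is bonded to C6 and C7. As drawn, N4 is positive and C6 is negative. N4 is double-bonded to C7. C6 is a bare methylene end. C7 bears C8, the carbonyl carbon of the acetyl group. Partner B is a chain of five carbons with a double bond at each end. Only one of those double bonds reacts. C5 is its terminal carbon, and C2 bears the allyl group. Two bonds form: C7-C5 and C6-C2. C5-C2 drops to a single bond, and so does N4-C7. The product holds a five-membered ring.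

Now I follow the forecaster's reasoning, and I keep it apart from the results. The forecaster pictured C6 as the nucleophilic end of partner A. It reasoned that the acetyl group should make C7 the less reactive end. The forecaster expected C6-C2 to be the shorter forming bond. C7-C5 should be the longer one. The forecaster argued that an alkene with no acceptor and a carbonyl-stabilised end should push the barrier up. Both forming bonds should stand short of their final length and clearly beyond contact. The forecaster concluded that the transition state should be central.

I turn to the calculation and take the saddle point. The calculation locates a transition state with a single imaginary frequency of 345i cm-1. The path runs in one stage.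

Lengths come now, one forming bond at a time. I start at the acetyl end. The optimised structure has C7-C5 at 2.49 Å at the transition state. The forecast of 2.38 Å for C7-C5 is 0.11 Å shorter than the calculated value and counts as a hit.

The methylene end is my next stop. Here the same structure has C6-C2 at 2.24 Å. The forecast of 2.22 Å for C6-C2 is 0.02 Å shorter than the calculated value and counts as a hit. For scale, I set beside them C7-C5 at 1.56 Å at the product end of the path and C6-C2 at 1.56 Å.

Lengths alone leave me short of a measure, and I want one. By bond order is meant the Wiberg bond order in the IAO basis, by charge the IAO charge, at B3LYP-D3(BJ)/def2-SVP. How far have the bonds come? The forming pair carries a bond order of 0.24 for C7-C5 at the transition state and a bond order of 0.35 for C6-C2. Inside the partners I read a bond order of 1.59 for C5-C2, a bond order of 1.34 for C6-N4 and a bond order of 1.16 for C7-C8. I also note a synchronicity of 0.81 at the transition state. The two forming bonds have made 30% of their change in bond order on average at the transition state. The blind forecast that the transition state would be central does not hold: the saddle point is early.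

That leaves the energy, and I need its convention. Energies are given in electronic energy at ωB97M-V/def2-TZVP//B3LYP-D3(BJ)/def2-SVP in the gas phase and a barrier is counted from the separated molecules, unless something else is named. I take the costs one at a time. One cost is 10.8 kcal/mol of electronic energy to distort partner A into its transition-state shape at B3LYP-D3(BJ)/def2-SVP in the gas phase. The other cost is 7.8 kcal/mol of electronic energy to distort partner B into its transition-state shape at B3LYP-D3(BJ)/def2-SVP in the gas phase. Against those stands an electronic interaction energy of -17.4 kcal/mol between the two distorted partners at the transition state at B3LYP-D3(BJ)/def2-SVP in the gas phase.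

Then I look at the two ends of the step. The whole step carries a reaction energy of -56.7 kcal/mol in electronic energy between the separate, relaxed molecules of the two sides at ωB97M-V/def2-TZVP//B3LYP-D3(BJ)/def2-SVP in the gas phase.

One question remains: how high is the climb? In the calculation, keeping the structures of the saddle point and of the minima on both sides as B3LYP-D3(BJ)/def2-SVP gave them, the barrier in electronic energy above the separated molecules in the gas phase is 5.2 kcal/mol at B3LYP-D3(BJ)/def2-TZVP, 3.8 kcal/mol at M06-2X/6-311+G(d,p) and 5.3 kcal/mol at ωB97M-V/def2-TZVP. The blind forecast of 16.0 kcal/mol for the barrier in electronic energy above the separated molecules at ωB97M-V/def2-TZVP//B3LYP-D3(BJ)/def2-SVP in the gas phase lies 10.7 kcal/mol over the calculated value.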